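I start where the forecaster started, with the structures: `C[S:4][O:7][C@H:8](C(F)(F)C(F)(F)F)[C:3]#[CH:6]>>C[S@@:4]([CH:6]=[C:3]=[CH:8]C(F)(F)C(F)(F)F)=[O:7]`. The forecaster thought of the strong sulfur-oxygen double bond of the product as the driving force. As drawn, from left to right, this step is a [2,3]-sigmatropic rearrangement of a propargylic sulfenate to an allenyl sulfoxide.

I read the drawing next. S4 carries a methyl group and is joined to O7. O7 is joined to C8. C8 carries the pentafluoroethyl group and the alkyne carbon C3. C3 is joined to the terminal carbon C6. C6-S4 forms. C8-O7 breaks. O7-S4 rises to a double bond, and so does C3-C8. C6-C3 goes from triple to double as drawn. The atoms S4, O7, C8, C3 and C6 make a ring of five atoms at the transition state.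

Now the forecast, step by step. The forecaster reasoned that the pentafluoroethyl group would pull electron density from C8. It reasoned that loosening C8-O7 would put some positive character on that carbon. The forecaster argued that the group should therefore slow the step. The terminal alkyne carbon was thought to be a good acceptor for sulfur. The forecaster concluded that the retarding group had to be weighed into one figure for the barrier.

The lengths came next in that reasoning. The forecaster reasoned that sulfur bonds would run long. C6-S4 should therefore sit well above a full single bond at the transition state. C8-O7 should be clearly stretched from its length in the reactant. Both bonds should be about equally advanced. The forecaster assumed that the driving force and the resistance of the fluorinated group would offset each other. The transition state should then be central.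

I commit to those items and turn to the calculation. Unless something else is named, an energy here is an electronic energy with zero-point energy at ωB97M-V/def2-TZVP on geometries from B3LYP-D3(BJ)/def2-SVP in the gas phase and a barrier is counted from the reactant at its lowest located minimum. I take the two ends of the path. The calculation has a -7.1 kcal/mol reaction energy at ωB97M-V/def2-TZVP//B3LYP-D3(BJ)/def2-SVP in the gas phase, in electronic energy with zero-point energy, between the reactant and the product, each at its lowest located minimum.

How high is the climb? I ask about the medium at once. At B3LYP-D3(BJ)/def2-SVP, in electronic energy, the SMD (solvation model based on density) continuum model of acetonitrile in place of the gas phase moves the barrier, counted from the reactant at its lowest located minimum, by 0.8 kcal/mol: the two values count as about the same. Then I compare the methods. Keeping the structures of the saddle point and of the minima on both sides as B3LYP-D3(BJ)/def2-SVP gave them, the barrier in electronic energy with zero-point energy above the reactant at its lowest located minimum in the gas phase is 18.0 kcal/mol at B3LYP-D3(BJ)/def2-SVP, 16.1 kcal/mol at B3LYP-D3(BJ)/6-31G(d), 18.2 kcal/mol at PBE0-D3(BJ)/def2-SVP, 21.4 kcal/mol at ωB97X-D/6-311+G(d,p) and 19.0 kcal/mol at ωB97M-V/def2-TZVP. The blind forecast of 17.0 kcal/mol for the barrier in electronic energy with zero-point energy above the reactant at its lowest located minimum at ωB97M-V/def2-TZVP//B3LYP-D3(BJ)/def2-SVP in the gas phase proved 2.0 kcal/mol too low, which counts as a hit.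

Next, the breaking bond. The optimised structure on the reactant side has C8-O7 at 1.42 Å at the reactant end of the path. The transition state has C8-O7 at 1.85 Å at the transition state. The forecast of 2.00 Å for C8-O7 proved 0.15 Å too long, which counts as a hit.

Now the new bond. The product side has C6-S4 at 1.86 Å at the product end of the path. The transition state has C6-S4 at 2.31 Å at the transition state. The forecast of 2.35 Å for C6-S4 proved 0.04 Å too long, which counts as a hit.

Lengths are settled, so I go to the electrons. The bond orders are of Wiberg's kind, in the IAO basis and the charges are IAO charges, at B3LYP-D3(BJ)/def2-SVP. Sulfur carries the clearest entry: S4 with a charge of 0.34 e at the reactant end of the path and S4 with a charge of 0.70 e at the transition state. Oxygen sits opposite it, with O7 with a charge of -0.50 e at the reactant end of the path and O7 with a charge of -0.64 e at the transition state.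

What do the bonds look like at the crest? The two drawn as changing show C6-S4 with a bond order of 0.40 and C8-O7 with a bond order of 0.49. The remaining three show O7-S4 with a bond order of 1.11, C3-C8 with a bond order of 1.36 and C6-C3 with a bond order of 2.39.

How far has each bond come? C6-S4 has covered 51% of the way to its product bond order. C8-O7 has covered 49% of the way to its product bond order. On average the two forming and breaking bonds stand at 50% of their change in bond order, with a synchronicity of 0.98 at the transition state. Along the way, the path has a single stage. The blind forecast that the transition state would be central holds: the transition state is central.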